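Look first at the two reactants as drawn: the vinyl member, `C=C/[CH:7]=[N+:4](/[CH2-:1])C`, and the isopropyl member, `[CH2-:1]/[N+:4](C)=[CH:7]/C(C)C`. In both azomethine ylides, N4 carries a methyl group, C1 is a methylene end, and C7 carries one hydrogen and the group that varies. The partner is the same in both, the alkyne `[CH:6]#[C:3]CC`, with an ethyl group on C3 and a hydrogen on C6. Where does the change sit? Directly on C7, an atom that gains a bond. Here is the vinyl reaction as drawn: `C=C/[CH:7]=[N+:4](\C)[CH2-:1].CC[C:3]#[CH:6]>>C=C[C@H:7]1[N:4](C)[CH2:1][C:3](CC)=[CH:6]1`. Two bonds form, C7-C6 and C1-C3, and a ring of five atoms closes, while C7-N4 drops to a single bond and C3-C6 drops from a triple to a double bond.

What would you expect from these structures? The forecaster expected the branched isopropyl group to push the transition state up at the forming C7-C6 bond. The forecaster reasoned that conjugation would stabilize the vinyl reactant and that this alone should raise the barrier. It reasoned that conjugation at the transition state and a narrower frontier orbital gap should outweigh that penalty. The forecaster expected the vinyl member to have the lower barrier, and it guessed a figure for the gap as well.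

What follows is electronic energy at ωB97M-V/def2-TZVP on geometries from B3LYP-D3(BJ)/def2-SVP in the gas phase, with each barrier counted from the separated molecules, wherever nothing else is named. The blind forecast that the vinyl member would have the lower barrier does not hold: the barrier in electronic energy above the separated molecules at ωB97M-V/def2-TZVP//B3LYP-D3(BJ)/def2-SVP in the gas phase for the vinyl member, 1.4 kcal/mol, is higher than that for the isopropyl member, -0.9 kcal/mol. On the size of the gap, the blind forecast of 2.0 kcal/mol for the gap by which the vinyl member would lie below the other, both barriers taken in electronic energy above the separated molecules at ωB97M-V/def2-TZVP//B3LYP-D3(BJ)/def2-SVP in the gas phase, came out 4.3 kcal/mol too large. From one member to the other, the barrier in electronic energy above the separated molecules at ωB97M-V/def2-TZVP//B3LYP-D3(BJ)/def2-SVP in the gas phase of the isopropyl member lies 2.3 kcal/mol below that of the vinyl member. Set beside that, the barrier in electronic energy above the separated molecules at B3LYP-D3(BJ)/def2-SVP in the gas phase for the isopropyl member, -3.0 kcal/mol, is lower than that for the vinyl member, -0.4 kcal/mol.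

Now let's go to the transition states. A word on terms: by bond order is meant the Wiberg bond order in the IAO basis, by charge the IAO charge, at B3LYP-D3(BJ)/def2-SVP. The group stands on C7. The bond to ask about is C7-C6. The two members are about the same in the share of its change in bond order that C7-C6 has made, the charge on C6 and the charge on C3, all at the transition state. What about the other new bond, at the methylene end? The share of its change in bond order that C1-C3 has made at the transition state of the vinyl member, 23%, is larger than that at the transition state of the isopropyl member, 16%. How evenly do the two bonds come along in each member? C1-C3 and C7-C6 are about equally far along at the transition state of the vinyl member, and at the transition state of the isopropyl member, C1-C3 and C7-C6 are about equally far along. As for the place on the path, the transition state is early in both members. And where does the step end? The reaction energy in electronic energy between the separate, relaxed molecules of the two sides at ωB97M-V/def2-TZVP//B3LYP-D3(BJ)/def2-SVP in the gas phase for the vinyl member, -82.8 kcal/mol, is higher than that for the isopropyl member, -92.6 kcal/mol.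

Now you can turn to the two ylide carbons. What charge sits on the atom that carries the group? The charge on C7 at the transition state of the vinyl member, -0.11 e, is more positive than that at the transition state of the isopropyl member, -0.15 e. And at the methylene end? The charge on C1 at the transition state of the vinyl member, -0.28 e, is more positive than that at the transition state of the isopropyl member, -0.34 e. Does the barrier go along with the charge on C1?

In this pair the lower barrier in electronic energy above the separated molecules at ωB97M-V/def2-TZVP//B3LYP-D3(BJ)/def2-SVP in the gas phase goes with the more negative charge on C1 at the transition state.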